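Look at the groups in `C[C@@:4](N)(C[CH:1]=[O:9])[CH:2]=O>>C[C@@:4]1(N)C[C@H:1]1[O:9][CH:2]=O`: you have a quaternary carbon, C4, that carries a methyl group, an amino group, a formyl group and a methylene arm, and that arm ends in an aldehyde group. Sorted by what happens to the bonds, this step stands with steps that start from one molecule, from two public data sets, recomputed alike, in which likewise a carbon-carbon bond forms, a carbon-oxygen bond forms, a carbon-carbon bond breaks and a carbon-oxygen double bond becomes a single bond. Of a structure only the changing bonds, and which of them have an atom in common, decide on membership; 10 non-hydrogen atoms is the largest member's size.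

Which atoms take part? You need four: C4, the formyl carbon C2, the aldehyde carbon C1 and its oxygen O9. As drawn, C4 is bonded directly to C2, and the methylene carbon stands between C4 and C1. C1 carries one hydrogen and the doubly bonded O9, and C2 carries one hydrogen and its own doubly bonded oxygen. What has to happen to reach the product? C4-C2 breaks. C4-C1 forms, and C2-O9 forms. C1-O9 drops to a single bond. At the saddle point, C4, C1, O9 and C2 make up a ring of four atoms.

And what is new in `C[C@@:4]1(N)C[C@H:1]1[O:9][CH:2]=O`? You now see a three-membered ring of C4, the methylene carbon and C1, with a formate ester on that ring at C1. C1 now bears O9, which links it to C2, and C4 bears C1 in place of C2. C1 is drawn as a stereocentre in the product, as C4 is on both sides.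

Electronic energies in the gas phase, barriers from the minimum at the reactant end of the path; both levels on geometries from B3LYP-D3(BJ)/def2-SVP. Between B3LYP-D3(BJ)/def2-SVP and ωB97M-V/def2-TZVP this step's barrier moves by +0.5 kcal/mol: from 72.2 kcal/mol to 72.7 kcal/mol. In its class, 119 steps computed alike, the same change comes to -0.3 kcal/mol in the median and to between -3.0 kcal/mol and +3.2 kcal/mol in eight of ten: this step lies inside that span. A small median move, -0.3 kcal/mol: the allowance is what to mind; take the barrier at B3LYP-D3(BJ)/def2-SVP of a next step computed alike and add the median of its class; the barrier at ωB97M-V/def2-TZVP should lie within 3.5 kcal/mol of that: it held in eight of ten or more of these steps. Taken as it is, this step's barrier at B3LYP-D3(BJ)/def2-SVP misses the one at ωB97M-V/def2-TZVP by 0.5 kcal/mol; the sum with the median, 71.9 kcal/mol, is 0.8 kcal/mol off, within the allowance; on this step the median added makes the miss larger, not smaller. This step is one of the 119 steps counted.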